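How do I read two reactions that share no molecule, side by side, starting from nothing but their drawings?

Begin with what goes in: the first reaction starts from `C[N:3](O)[CH3:5]` and `N[CH:7]=[CH2:10]`, and the second reaction starts from `O[CH2:9]O` and `C[C:11](O)=[O:6]`.

Read the first reaction's molecules atom by atom. One of them is built around a single nitrogen, N3, and that nitrogen carries three groups: a hydroxyl group, an unlabelled methyl group and a methyl group whose carbon is C5. The other is a short chain of two carbons joined by a double bond. C7 carries an amino group, and C10 is a methylene end. Hydrogens in this reaction sit on the two methyl groups, on the hydroxyl oxygen, on the amino nitrogen and on both carbons of the double bond.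

Now the second reaction. One of its molecules is methanediol, a single carbon with two hydroxyl groups. That carbon is C9, and H9 is one of the hydrogens on it. The other molecule is acetic acid. Its carboxyl carbon, C11, carries a methyl group, a hydroxyl group and a doubly bonded oxygen, O6. Hydrogens here sit on C9, on every hydroxyl oxygen and on the methyl carbon.

Next, look across the arrow. The first reaction ends as `C[N:3](O)[CH:7](N)[CH2:10][CH3:5]`. Walk along that product: a chain of three carbons runs from C5 through C10 to C7, with a methyl end at C5. C7 carries the amino group and N3, which makes four different groups on that carbon once its hydrogen and C10 are counted. N3 keeps its hydroxyl group and its unlabelled methyl group. So the methyl group of C5 has moved from the nitrogen to the old methylene end, and the nitrogen has gone to the other carbon of the double bond. Bond by bond, C5-C10 forms, N3-C7 forms and C5-N3 breaks. C7-C10 drops to a single bond. No hydrogen changes its atom anywhere in this drawing. In the calculation the reacting atoms N3, C5, C10 and C7 form a ring of four atoms at the saddle point.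

The second reaction ends as `C[C:11](O)([OH:6])[CH:9](O)O`. Here C9 and C11 stand next to each other in one carbon chain, with the methyl group at its far end. C11 now carries the methyl group, its old hydroxyl group, O6 and C9. O6 has become a hydroxyl oxygen, and its hydrogen is the former H9. C9 keeps both of its hydroxyl groups. So H9 has moved from carbon to oxygen, and the carbon that gave it up is now bonded to the carboxyl carbon. Bond by bond, C9-C11 forms, H9-O6 forms and C9-H9 breaks. C11-O6 drops to a single bond. The reacting atoms C9, H9, O6 and C11 also form a ring of four atoms at the saddle point.

Now lay the two drawings next to each other and leave the labels aside. Each shows a double bond that ends up single, each makes a new carbon-carbon bond, and in each two bonds form and one breaks. The travelling atom differs: a methyl carbon with its hydrogens in the first reaction, a lone hydrogen in the second reaction. The double bond differs too, joining two carbons in the first reaction and a carbon and an oxygen in the second reaction. The first product bears one hydroxyl group and one amino group, while the second product bears four hydroxyl groups and no nitrogen at all.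

Side by side, one or more of the bonds that form or break in the second reaction end at a hydrogen atom, in the first reaction none does; both start from two molecules and end as one; the two are paired because their electronic barriers lie within 5.0 kcal/mol, their heavy atoms within three, they share no molecule and are not of one class.

All barriers here stand at ωB97M-V/def2-TZVP on geometries from B3LYP-D3(BJ)/def2-SVP in the gas phase; each barrier is counted from the separated molecules. Temperature 298.15 K; zero-point and thermal terms from a frequency calculation at B3LYP-D3(BJ)/def2-SVP.

For the first reaction, in kcal/mol: 80.6 in electronic energy, 79.9 with zero-point energy, 79.3 as an enthalpy, 92.2 as a free energy (harmonic, 1 atm), 90.4 as a free energy (low modes after Grimme, 1 M). The barrier of the second reaction, kind by kind, in kcal/mol: 83.0 (electronic energy), 80.0 (with zero-point energy), 79.7 (enthalpy), 91.2 (free energy, harmonic, 1 atm), 89.7 (free energy, low modes after Grimme, 1 M).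

From 1 atm to 1 M both free-energy barriers fall by 1.9 kcal/mol at 298.15 K (RT ln 24.46): in each reaction two molecules become one saddle point. What is left of the last step once the standard state is set aside, about 0.0 in the first reaction and about +0.4 kcal/mol in the second, is the low modes' treatment after Grimme.

In electronic energy the second reaction's barrier is the higher by 2.4 kcal/mol; in free energy (low modes after Grimme, 1 M) the two lie within 1.0 kcal/mol of each other: the gap has closed to within that mark. Zero-point energy changes the first reaction's barrier less the second's by +2.3, the step to enthalpy by -0.3, the step to free energy by +1.4 and the last step by -0.3 kcal/mol: +3.1 kcal/mol in all, from -2.4 kcal/mol in electronic energy to +0.7 kcal/mol in free energy (low modes after Grimme, 1 M); a plus raises the first reaction's barrier against the second's. The largest of the four parts is that of zero-point energy; in 57 of every 100 pairs of this kind (a hydrogen at the changing bonds in one reaction alone; both from two molecules to one) chosen as this one is, computed alike, in which one step leads at all, the same step leads. Adding zero-point energy moves the second reaction's barrier by -3.0 and the first reaction's by -0.7 kcal/mol: the second reaction's step is the lower.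

In the second reaction's drawing, C9-H9 sits on the carbon that bears both hydroxyl groups of methanediol.

As drawn, the first reaction starts with twelve bonds to hydrogen, the second with eight. The first reaction has twelve modes above 2,500 cm-1 in the two separate molecules and twelve at the saddle point; the second has eight and seven; in both the first count equals the number of bonds to hydrogen atoms; C9-H9, the one bond to hydrogen that breaks in the second reaction, stands beside one such mode that is missing at its saddle point; the first reaction has no bond to hydrogen that breaks and keeps every such mode. The modes above 2,500 cm-1 move the first reaction's barrier by +0.2 and the second's by -4.5 kcal/mol: the second reaction's part is the lower; all other modes together move the first's by -0.9 and the second's by +1.5 kcal/mol. In this pair, as in 67 of 100 of its kind, the lower zero-point step is that of the reaction with a hydrogen among the atoms whose bonds form or break; here every pair of the kind is counted, whichever step leads, and only the two zero-point steps are compared. Stretches of bonds to hydrogen make up the modes above 2,500 cm-1; the second reaction's saddle point has one such stretch fewer than the two separate molecules, that of the bond to hydrogen that breaks, and that stretch's zero-point energy comes off the barrier; the modes above 2,500 cm-1 put 4.7 kcal/mol between the two zero-point steps, and all other modes together close 2.4 kcal/mol of that gap again.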